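Let us put the step on the board: `C[c:2]1nc[cH:8][n:9][n:7]1.c1ccc([C:6]#[CH:4])nc1>>C[c:2]1nc[cH:8][cH:4][c:6]1-c1ccccn1.[N:9]#[N:7]`. The bonds C2-C6 and C8-C4 have to form. The bonds C2-N7 and N9-C8 have to break. The six-membered ring on the left carries a methyl group on C2, and N7 and N9 are bonded to each other in that ring. On the other partner, C6 and C4 are the two alkyne carbons, and C6 carries the second ring, a six-membered ring with one nitrogen. On the right we find the new ring, with the two rings joined through C6, and N7 and N9 leave as dinitrogen.

The step drawn here, read from left to right, is a Diels-Alder reaction of a triazine or pyridazine with an alkyne in which dinitrogen leaves in the same kinetic step. From the saddle point the path followed at this level leads down to the aromatic ring and dinitrogen and passes the bicyclic adduct's geometry without stopping at a minimum.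

That leaves us one saddle point to talk about. What do we write beside it as the barrier? Which kind of energy do we quote, and from where do we start the count? Let us fix the convention: the level here is ωB97M-V/def2-TZVP//B3LYP-D3(BJ)/def2-SVP in the gas phase and the kind of energy electronic energy, save where another is named; a barrier is measured from the separated molecules. On that footing the calculation gives a barrier in electronic energy above the separated molecules at ωB97M-V/def2-TZVP//B3LYP-D3(BJ)/def2-SVP in the gas phase that comes to 23.2 kcal/mol.

Now we walk slowly through the kinds of energy, starting from that bare electronic figure. Zero-point energy comes next, and here we have a barrier in electronic energy with zero-point energy above the separated molecules at ωB97M-V/def2-TZVP//B3LYP-D3(BJ)/def2-SVP in the gas phase that comes to 24.0 kcal/mol. The enthalpy of activation is the difference in enthalpy between the saddle point and the starting molecules. For this step we write down a barrier in enthalpy above the separated molecules at ωB97M-V/def2-TZVP//B3LYP-D3(BJ)/def2-SVP in the gas phase that comes to 23.4 kcal/mol. Free energy brings us to a barrier in free energy (harmonic, 1 atm) above the separated molecules at ωB97M-V/def2-TZVP//B3LYP-D3(BJ)/def2-SVP in the gas phase that comes to 37.5 kcal/mol. With the low modes treated after Grimme, we arrive at a barrier in free energy (low modes after Grimme, 1 atm) above the separated molecules at ωB97M-V/def2-TZVP//B3LYP-D3(BJ)/def2-SVP in the gas phase that comes to 38.2 kcal/mol. Then we turn to the standard state. The harmonic treatment now stands at a barrier in free energy (harmonic, 1 M) above the separated molecules at ωB97M-V/def2-TZVP//B3LYP-D3(BJ)/def2-SVP in the gas phase that comes to 35.6 kcal/mol. The Grimme treatment stands at a barrier in free energy (low modes after Grimme, 1 M) above the separated molecules at ωB97M-V/def2-TZVP//B3LYP-D3(BJ)/def2-SVP in the gas phase that comes to 36.3 kcal/mol.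

From where else can we count? Until now our zero has been the separated molecules. The two partners also form a complex, and that gives us a second zero. Starting there, we have a barrier in electronic energy above the complex of the two partners at ωB97M-V/def2-TZVP//B3LYP-D3(BJ)/def2-SVP in the gas phase that comes to 28.9 kcal/mol. On the same zero, the free-energy column has a barrier in free energy (harmonic, 1 atm) above the complex of the two partners at ωB97M-V/def2-TZVP//B3LYP-D3(BJ)/def2-SVP in the gas phase that comes to 32.4 kcal/mol. How far apart do the two zeros lie? Counted from the complex of the two partners the barrier in electronic energy at B3LYP-D3(BJ)/def2-SVP in the gas phase is 8.1 kcal/mol higher than counted from the separated molecules. One caution: in a basis of this size each partner borrows the other's basis functions once the two are close, which lowers the complex and the transition state by a few kcal/mol against the separated molecules (basis-set superposition).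

Where does the step lead? The path has a -96.5 kcal/mol reaction energy in electronic energy between the minima at the two ends of the path at ωB97M-V/def2-TZVP//B3LYP-D3(BJ)/def2-SVP in the gas phase. The path also has a -93.0 kcal/mol reaction energy in electronic energy between the minima at the two ends of the path at B3LYP-D3(BJ)/def2-SVP in the gas phase.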